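The cyclobutyl member: `C1CC([CH2:10]/[CH:4]=[CH:5]\[CH:8]=[CH:11]/[CH:9]=[CH2:7])C1>>C1CC(/[CH:10]=[CH:4]/[CH:5]=[CH:8]\[CH:11]=[CH:9]/[CH3:7])C1`. The oxazol-2-yl member: `c1coc([CH2:10]/[CH:4]=[CH:5]\[CH:8]=[CH:11]/[CH:9]=[CH2:7])n1>>c1coc(/[CH:10]=[CH:4]/[CH:5]=[CH:8]\[CH:11]=[CH:9]/[CH3:7])n1`. The two reactions shown share their class: either one, taken from left to right as drawn, is a [1,7]-sigmatropic hydrogen shift.

The single change between the two structures is the group on C10: a cyclobutyl group in the cyclobutyl member, an oxazol-2-yl group in the oxazol-2-yl member. The cyclobutyl group is a saturated ring of four carbon atoms. The oxazol-2-yl group is a five-membered ring of three carbon atoms, one oxygen and one nitrogen, attached through the carbon that lies between the oxygen and the nitrogen. The left-hand side of each member is an open chain of seven carbons, in which C10 is a saturated carbon carrying H10 and C7 is a methylene end. On the right-hand side of each member, the former H10 stands on C7, which is now a methyl end, and C10 is a doubly bonded carbon. In both members, H10-C7 forms and H10-C10 breaks. C10-C4, C5-C8 and C11-C9 rise to double bonds, while C4-C5, C8-C11 and C9-C7 drop to single bonds. The changed group sits directly on C10, an atom whose bonds change, on both sides: at a saturated carbon on the left-hand side, and on one carbon of the C10-C4 double bond on the right-hand side.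

The same structures, those optimised in the gas phase, are used in both media; either member's reaction energy is a difference between the reactant and the product, each at its lowest located minimum: right-hand side less left-hand side; two reaction energies within 1.0 kcal/mol of each other are too close to call; otherwise the more negative one is named as the lower; the four reaction energies are electronic energies, computed at B3LYP-D3(BJ)/def2-SVP. In the gas phase the reaction energy of the cyclobutyl member is -3.4 kcal/mol and that of the oxazol-2-yl member -9.0 kcal/mol: a difference of 5.6 kcal/mol, and the oxazol-2-yl member lies lower. In a conductor-like polarizable continuum model of acetonitrile, -3.5 kcal/mol is computed as the reaction energy of the cyclobutyl member, -9.1 kcal/mol as that of the oxazol-2-yl member; the difference comes to 5.6 kcal/mol, and the lower value belongs to the oxazol-2-yl member. On paper, the oxazol-2-yl member's reaction forwards and the cyclobutyl member's backwards add up to an exchange, whose energy is the oxazol-2-yl member's reaction energy less the cyclobutyl member's. On going from the gas phase to the conductor-like model of acetonitrile the reaction energy of the cyclobutyl member shifts by -0.1 kcal/mol, the one of the oxazol-2-yl member by -0.1 kcal/mol; the difference is -5.6 kcal/mol both times: unchanged to the tenth. The count for this class covers 140 pairs built from 63 reactions: this change of medium shifts a reaction energy by 0.2 kcal/mol and the difference within a pair by 0.2 kcal/mol, median sizes; in eight pairs out of ten the difference changes by at most 0.6 kcal/mol; of 90 pairs with a lower member in the gas phase, that member is still the lower in the conductor-like model of acetonitrile in 87, the other one in none, and the call is too close in 3; this pair is part of that count. Looking ahead to the next pair of this class, no correction is applied: the difference in the gas phase is taken over in the conductor-like model of acetonitrile, and eight times out of ten that misses by 0.6 kcal/mol or less; the ranking is kept in 87 of 90 ranked pairs; for a single reaction energy the median shift, 0.2 kcal/mol, is not above the 0.2 kcal/mol by which a difference changes; the 0.6 kcal/mol reflects how the differences scatter, not how accurate the continuum model is. In this pair the difference is the same to the tenth at both settings, within the rule's 0.6 kcal/mol; the oxazol-2-yl member stays the lower member, in the gas phase and in the conductor-like model of acetonitrile.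

How often such an estimate holds was counted on some computed cases of the class; for further cases it may hold less often.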